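Which bonds have to be made, and which broken, in `C/[N+:9]([O-:8])=[CH:4]/c1cccc(C#N)c1.C[C:2](C)=[S:6]>>C[N:9]1[O:8][C:2](C)(C)[S:6][C@H:4]1c1cccc(C#N)c1`? As drawn, from left to right, this step is a 1,3-dipolar cycloaddition of a nitrone to a thiocarbonyl group. Read the right-hand side and you find two new bonds, each joining one molecule to the other: C4-S6 forms and O8-C2 forms. And what is gone? Turn to the double bonds on the left-hand side: C4-N9 drops to a single bond, and S6-C2 drops to a single bond.

What are you looking at on the left? One molecule is a nitrone, with its formal positive charge on N9 and its formal negative charge on O8, and a methyl group stands on N9. Its reacting carbon, C4, carries one hydrogen and a benzene ring, and that ring bears a cyano group meta to C4. The other molecule is a thioketone, in which two methyl groups stand on C2.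

And on the right? You have one molecule, and its ring of five atoms reads N9, O8, C2, S6, C4. Where are the formal charges? The product, as drawn, has none. C2 now carries both oxygen and sulfur, next to its two methyl groups, and that pair of identical groups means C2 is no stereocentre. What about C4? It now carries sulfur and nitrogen, next to its hydrogen and its ring, and it is a stereocentre, drawn with one configuration.

The class is one in which two molecules become one; both reaction energies are taken between the separate, relaxed molecules of the two sides, the reactant side's energy being taken off the product side's; the level is B3LYP-D3(BJ)/def2-SVP in the gas phase, for geometries and harmonic frequencies too. This step has an electronic reaction energy of -22.0 kcal/mol; with zero-point energy it stands at -19.3 kcal/mol: a correction of +2.7 kcal/mol. Every vibration keeps some energy even at absolute zero, its zero-point energy, and the correction is the change of that energy; two molecules end as one, so free motion has turned into further vibrations, and the product side holds more zero-point energy. Taking every class together, over 30,156 computed steps in which two molecules become one, none larger than 28 non-hydrogen atoms, the middle one of the corrections is +4.5 kcal/mol; four in five stay between +3.4 kcal/mol and +5.6 kcal/mol; a step of an unknown class can go by the rule by the count of molecules: add 4.5 kcal/mol to its electronic reaction energy, with a margin of 1.1 kcal/mol. That margin comes from the classes counted, most of them cycloadditions, and holds less often outside them. Taken by itself, this class has 48 counted steps with a median correction of +3.4 kcal/mol, and +2.8 kcal/mol to +4.0 kcal/mol holds four in five; the step told here stands under that range. For a further step of the class: add 3.4 kcal/mol to its electronic reaction energy to obtain the one with zero-point energy; margin 0.6 kcal/mol, and at least four in five of the counted corrections lie that near the median; neither margin says how accurate a reaction energy is at this level: each measures the spread of the correction. Worked on this step, the rule by the count of molecules gives -17.5 kcal/mol; the calculation has -19.3 kcal/mol; the two lie 1.8 kcal/mol apart, outside the count's margin of 1.1 kcal/mol. With the class's median instead, -22.0 kcal/mol plus 3.4 kcal/mol makes -18.6 kcal/mol, 0.7 kcal/mol away from the computed -19.3 kcal/mol, outside the class's margin of 0.6 kcal/mol; of the two the class's rule lands nearer.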